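In `O=[C:3]=[CH2:2].CS[CH:9]=[C:6]=O>>CS[C@H:9]1[C:3](=O)[CH2:2][C:6]1=O`, the bonds to make are C2-C6 and C3-C9. The step drawn here, read from left to right, is a [2+2] cycloaddition of two ketenes to a cyclobutane-1,3-dione. C2-C3 drops to a single bond, and C9-C6 drops to a single bond. One partner, `[CH2:2]=[C:3]=O`, is plain ketene, with C2 as its methylene end and C3 as the carbon that holds the oxygen. The other, `CS[CH:9]=[C:6]=O`, carries a methylthio group and one hydrogen on C9, and C6 is the carbon that holds its oxygen. Each new bond joins the end carbon of one ketene to the carbonyl carbon of the other. In the product, `CS[CH:9]1[C:3](=O)[CH2:2][C:6]1=O`, C3 and C6 are ketone carbons, C2 is a methylene with two hydrogens, and C9 bears the sulfur and is not a stereocentre, as only the labels tell its ring neighbours apart. One level serves throughout, B3LYP-D3(BJ)/def2-SVP, and the energies are electronic; each barrier stands above the separated molecules; every structure stays as optimised in the gas phase; a solvent model changes the energy alone. In the gas phase this step's barrier is 13.1 kcal/mol; in a conductor-like polarizable continuum model of toluene it is 9.9 kcal/mol; that makes a shift of -3.2 kcal/mol. Across the 51 steps counted in this class, a median shift of -2.5 kcal/mol is found, and a span of -3.5 kcal/mol to -1.7 kcal/mol for eight of ten; this step is not one of the counted; it lies within that span. As for a further step of this class, take 2.5 kcal/mol off its barrier in the gas phase to estimate the one in the conductor-like model of toluene; that estimate has a margin of 1.0 kcal/mol, the farthest that the span runs from its median; the margin speaks of the shift alone and leaves open whether the continuum model is right. Taking this step as the case, 13.1 kcal/mol less 2.5 kcal/mol is 10.6 kcal/mol, and the calculation in the conductor-like model of toluene has 9.9 kcal/mol, and that leaves 0.7 kcal/mol, inside the margin; without the 2.5 kcal/mol of the rule the gap is 3.2 kcal/mol.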